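`CCOC(=O)c1ccc[c:2]([N+:8]#[C-:1])c1`

The bonds to watch are C2-C1, which forms, and C2-N8, which breaks, and you see both in this step: `CCOC(=O)c1ccc[c:2]([N+:8]#[C-:1])c1>>CCOC(=O)c1ccc[c:2]([C:1]#[N:8])c1`. As drawn, from left to right, this step is a rearrangement of an isocyanide to a nitrile. Read the left side with me. The ring carbon C2 is joined to N8, N8 is joined to C1, and C1 has no further partner. N8 carries a formal positive charge and C1 a formal negative charge. Now read the right side. C2 is joined to C1, C1 is joined to N8, and N8 has no further partner; the formal charges are gone. Ask yourself what each side looks like at C2: on the left it has a nitrogen neighbour outside the ring, on the right a carbon neighbour outside the ring. The atoms C1 and N8 are joined by a triple bond on both sides, and what differs is which of them holds on to C2.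

What about the rest of the molecule? The ring has six carbon atoms and is drawn the same on both sides. The ethyl ester group sits on a ring carbon one atom removed from C2, and it too is drawn the same on both sides. Count the changes with me: one bond forms, one bond breaks, and that is the whole list. What do you have to keep track of along the way? Two distances and two bond orders, one pair for C2-C1 and one for C2-N8.

That leaves you with a handful of questions. Where along the path does the transition state lie? How high is it? Does the path pass through an intermediate? And how do the two ends of the path compare in energy?

Before we walk the path, two conventions. Unless something else is named, an energy here is an electronic energy at B3LYP-D3(BJ)/def2-SVP in the gas phase, and a barrier is counted from the minimum at the reactant end of the path. Also, by bond order is meant the Wiberg bond order in the IAO basis.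

Keep your eye on the three atoms C2, C1 and N8. 50% into the stretch of the path in which the bonds change, the electronic energy at B3LYP-D3(BJ)/def2-SVP in the gas phase stands at 40.4 kcal/mol above the minimum at the reactant end of the path; C2-C1 is 1.74 Å long (bond order 0.51), C2-N8 is 1.64 Å long (0.63).

Is that the top of the path? Keep walking and look for the highest point. The transition state comes at 63% of the stretch of the path in which the bonds change, and judged by how far the bond changes have come, the transition state is late.

How high is that point? The calculation gives a barrier of 42.2 kcal/mol in electronic energy above the minimum at the reactant end of the path at B3LYP-D3(BJ)/def2-SVP in the gas phase. Beside it stands a barrier of 37.2 kcal/mol in electronic energy above the minimum at the reactant end of the path at ωB97M-V/def2-TZVP//B3LYP-D3(BJ)/def2-SVP in the gas phase.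

Is there an intermediate on the way? The path runs in one stage.

Now walk on past the top and return to the same three atoms. 74% into the stretch of the path in which the bonds change, the electronic energy at B3LYP-D3(BJ)/def2-SVP in the gas phase stands at 40.3 kcal/mol above the minimum at the reactant end of the path; C2-C1 is 1.58 Å long (bond order 0.81), C2-N8 is 1.92 Å long (0.28). At 74% of that stretch the path is not yet at its end: the energy there lies 59.5 kcal/mol above the minimum at the product end of the path. The calculation finds a -19.2 kcal/mol reaction energy in electronic energy between the minima at the two ends of the path at B3LYP-D3(BJ)/def2-SVP in the gas phase.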